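`C/[N:1]=[N+:2](\C)[N-:3]c1cccc(Cl)c1.Cl[C:5]#[CH:4]`

Take the five atoms that have to end up in one ring: N1, N2 and N3, the chain of three nitrogens, and C4 and C5, the two carbons of the alkyne. The reaction as drawn is `C/[N:1]=[N+:2](\C)[N-:3]c1cccc(Cl)c1.Cl[C:5]#[CH:4]>>C[N:1]1[N:2](C)[N:3](c2cccc(Cl)c2)[C:5](Cl)=[CH:4]1`. The step drawn here, read from left to right, is a 1,3-dipolar cycloaddition of an azimine to an alkyne.

Read the left side atom by atom. N1 carries a methyl group and is double-bonded to N2. N2 carries the second methyl group and a formal positive charge. N3 carries a formal negative charge and the aryl ring, which has its chlorine in the meta position. On the other partner, C4 carries the hydrogen, C5 carries a chlorine, and a triple bond joins the two.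

Two bonds form, N1-C4 and N3-C5, so the end nitrogen with the methyl group meets the carbon with the hydrogen, and the end nitrogen with the aryl ring meets the carbon with the chlorine. N1-N2 drops to a single bond, and C4-C5 goes from a triple bond to a double bond. The right side shows a five-membered ring with N1, N2 and N3 in a row, no formal charges, and a double bond between C4 and C5. Each chlorine keeps its carbon, and each methyl group keeps its nitrogen.

First the terms: energies are given in electronic energy at B3LYP-D3(BJ)/def2-SVP in the gas phase, unless something else is named, and a barrier is counted from the complex of the two partners. Likewise, charges are IAO charges and bond orders are Wiberg bond orders in the IAO basis. That leaves the plain matters for anyone planning this step: where the top of the climb sits, how high it stands, and how far the bond changes have come there. The path runs in one stage.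

Where does the transition state lie? The transition state lies at 40% of the stretch of the path in which the bonds change. N1-C4 and N3-C5 are the two bonds to look at there: at 40% of the stretch of the path in which the bonds change the electronic energy at B3LYP-D3(BJ)/def2-SVP in the gas phase is 16.9 kcal/mol above the complex of the two partners, with N1-C4 at 2.08 Å (bond order 0.36), N3-C5 at 2.24 Å (0.28).

How high is the climb to that point? The computed climb is a 16.9 kcal/mol barrier in electronic energy above the complex of the two partners at B3LYP-D3(BJ)/def2-SVP in the gas phase. Right beside it stands a 19.1 kcal/mol barrier in electronic energy above the complex of the two partners at ωB97M-V/def2-TZVP//B3LYP-D3(BJ)/def2-SVP in the gas phase.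

How far have the bond changes come at the transition state? Judged by how far the bond changes have come at the transition state, 29% on average (under 40% early, over 60% late), the transition state is early; the per cent of the stretch says where it lies on the way, which is another measure.

Then look again at N1-C4 and N3-C5: at 76% of the stretch of the path in which the bonds change the electronic energy at B3LYP-D3(BJ)/def2-SVP in the gas phase is 4.6 kcal/mol below the complex of the two partners, with N1-C4 at 1.66 Å (bond order 0.87), N3-C5 at 1.85 Å (0.72).

The point at 76% of that stretch is not the path's end: its energy stands 50.7 kcal/mol above the minimum at the product end of the path. The calculation gives a reaction energy in electronic energy between the minima at the two ends of the path at B3LYP-D3(BJ)/def2-SVP in the gas phase that comes to -55.3 kcal/mol.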